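`CCC/[C:4](C)=[S+:6]/[O-:2].CC(C)[C:1]#[CH:5]`

We have two new bonds to make on this board, C4-C5 and O2-C1, in `CCC/[C:4](C)=[S+:6]/[O-:2].CC(C)[C:1]#[CH:5]>>CCC[C@:4]1(C)[S:6][O:2][C:1](C(C)C)=[CH:5]1`. Alongside them, C4-S6 drops to a single bond and C5-C1 drops to a double bond. Let us read the two partners atom by atom. In `CCC/[C:4](C)=[S+:6]/[O-:2]`, C4 carries a methyl group and a propyl group and is double-bonded to S6. S6 bears the formal positive charge, and the O2 bonded to it bears the formal negative charge. In `CC(C)[C:1]#[CH:5]`, C1 carries the isopropyl group, and C5 at the other end of the triple bond carries a hydrogen.

As drawn, from left to right, this step is a 1,3-dipolar cycloaddition of a sulfine (a thiocarbonyl oxide) to an alkyne.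

Now we read the other side of the arrow, `CCC[C@:4]1(C)[S:6][O:2][C:1](C(C)C)=[CH:5]1`. C4, S6, O2, C1 and C5 stand there in a ring of five atoms. C4 is bonded to S6, C5, the methyl group and the propyl group. C1 is bonded to O2, C5 and the isopropyl group, and C5 keeps its hydrogen.

To follow these atoms along the path, we need two conventions on the board. What follows is electronic energy at B3LYP-D3(BJ)/def2-SVP in the gas phase wherever nothing else is named, with each barrier counted from the complex of the two partners. Also, the bond orders are of Wiberg's kind, in the IAO basis and the charges are IAO charges.

Our eyes go to the pairs C4, C5 and O2, C1: at 4% of the stretch of the path in which the bonds change the electronic energy at B3LYP-D3(BJ)/def2-SVP in the gas phase is 12.9 kcal/mol above the complex of the two partners, with C4-C5 at 2.56 Å (bond order 0.07), O2-C1 at 2.58 Å (0.06).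

How high does the path go? The calculation finds a barrier of 20.5 kcal/mol in electronic energy above the complex of the two partners at B3LYP-D3(BJ)/def2-SVP in the gas phase. Beside it stands a barrier of 27.9 kcal/mol in electronic energy above the complex of the two partners at ωB97M-V/def2-TZVP//B3LYP-D3(BJ)/def2-SVP in the gas phase.

Where along the stretch does the transition state lie? The transition state comes at 34% of the stretch of the path in which the bonds change, and judged by how far the bond changes have come, the transition state is early.

How many stages does the path have? Along the path the bonds change in one stage.

Do the two new bonds change together, or one after the other? Along the path O2-C1 lags behind C4-C5.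

Each new bond has its own mark on the path. C4-C5 is half changed at 42% of the stretch of the path in which the bonds change, and O2-C1 is half changed at 57% of that stretch.

We go back to C4-C5 and O2-C1 once more, at the far side of the stretch: at 98% of the stretch of the path in which the bonds change the electronic energy at B3LYP-D3(BJ)/def2-SVP in the gas phase is 35.5 kcal/mol below the complex of the two partners, with C4-C5 at 1.56 Å (bond order 0.97), O2-C1 at 1.46 Å (0.97).

Note that the point at 98% of that stretch is not the path's end: its energy stands 18.2 kcal/mol above the minimum at the product end of the path. The calculation gives a reaction energy in electronic energy between the minima at the two ends of the path at B3LYP-D3(BJ)/def2-SVP in the gas phase that comes to -53.7 kcal/mol. Oxidised sulfur needs a larger basis than def2-SVP. This step's reaction energy is better taken from ωB97M-V/def2-TZVP, which on the same geometries gives -45.0 kcal/mol.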